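`CC(C)(C)[N+:9](=[CH2:1])[O-:6].N#C[C:3]#[C:2]C#N`

The bonds to make are C1-C3 and O6-C2, and none has to break outright, in the reaction `CC(C)(C)[N+:9](=[CH2:1])[O-:6].N#C[C:3]#[C:2]C#N>>CC(C)(C)[N:9]1[CH2:1][C:3](C#N)=[C:2](C#N)[O:6]1`. As drawn, from left to right, this step is a 1,3-dipolar cycloaddition of a nitrone to an alkyne. The nitrone `CC(C)(C)[N+:9](=[CH2:1])[O-:6]` offers three reacting atoms in a row: C1, N9 and O6. C1 is a methylene end, carrying two hydrogens, and it is joined to N9 by a double bond. N9 carries the formal positive charge and a tert-butyl group, and O6 carries the formal negative charge. The tert-butyl group stays on N9 and takes no part in any bond change. The alkyne `N#C[C:3]#[C:2]C#N` is a straight chain as drawn, with the triple bond C3-C2 at its centre and one cyano group on each of those two carbons. The two alkyne carbons are alike as drawn and differ by label alone: C3 is simply the name of the one that takes C1. The two ends of the nitrone bridge the two ends of the triple bond, C1 bonding to C3 and O6 bonding to C2. C1-N9 drops to a single bond, and C3-C2 drops to a double bond. N9-O6 is a single bond as drawn on both sides. The product `CC(C)(C)[N:9]1[CH2:1][C:3](C#N)=[C:2](C#N)[O:6]1` holds every atom of the two starting molecules and is a neutral ring of five atoms. In it, C1 is a ring methylene, N9 a neutral ring nitrogen with its tert-butyl group, and C3 and C2 each keep a cyano group on the ring double bond. Gas phase, electronic energies, barriers from the complex of the two partners; the geometries come from B3LYP-D3(BJ)/def2-SVP. Counted from the separated molecules this step's barrier at B3LYP-D3(BJ)/def2-SVP is 0.1 kcal/mol: the two first bind to a complex 9.1 kcal/mol below them, and it is from that complex that the climb to the saddle point starts; so the barriers here count from it. The depth of the complex is no sharp number here: in a double-zeta basis close partners borrow each other's basis functions, and that lowers both the complex and the transition state by a few kcal/mol against the separated molecules. This step's barrier reads 9.2 kcal/mol at B3LYP-D3(BJ)/def2-SVP and 10.4 kcal/mol at B3LYP-D3(BJ)/def2-TZVP, a move by +1.2 kcal/mol. For that change the class's median is +2.1 kcal/mol over 230 steps computed alike; eight of ten lie between +1.3 kcal/mol and +2.6 kcal/mol; this step lies under the lower end of that span. In eight of ten or more of these steps the class's median, added to the barrier at B3LYP-D3(BJ)/def2-SVP, gave the barrier at B3LYP-D3(BJ)/def2-TZVP to within 0.8 kcal/mol: on a next step of the class computed alike allow for that much. On this step itself 9.2 kcal/mol with the median added gives 11.3 kcal/mol, 0.9 kcal/mol from the 10.4 kcal/mol at B3LYP-D3(BJ)/def2-TZVP: outside that allowance; taken as it is, the barrier at B3LYP-D3(BJ)/def2-SVP misses that at B3LYP-D3(BJ)/def2-TZVP by 1.2 kcal/mol; this step is one of the 230 steps counted.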